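A: Start with the ring as drawn, `c1c[cH:3]c([NH2:6])[nH]1`. It has five members, one of them a ring nitrogen that bears a hydrogen. The carbon next to that nitrogen carries the amino group, whose nitrogen is N6. On the other side of that same carbon sits C3, a ring carbon with one hydrogen, H3.

B: So C3 and N6 are not bonded to each other. One ring carbon lies between them.

A: Right. The proposal is that H3 moves across from C3 to N6. C3-H3 breaks. N6-H3 forms. The product is `C1=[C:3]=C([NH3+:6])N[CH-]1`.

B: Read me the charges in that drawing.

A: N6 now holds three hydrogens and a formal positive charge. The formal negative charge is drawn on the ring carbon beside the ring nitrogen, the one on the side away from the amino group. C3 has no hydrogen left and is drawn with two double bonds inside the ring.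

B: And the atoms that take part in the shift itself?

A: C3, H3, N6 and the carbon between them, so the reacting atoms form a ring of four atoms at the transition state.

B: Then I have three questions. Where do the two bonds to H3 stand near the reactant end of the path, and where near the product end? Do they change together or one after the other? How high is the barrier?

A: Two conventions come in ahead of the values. For the energies, unless something else is named, an energy here is an electronic energy at B3LYP-D3(BJ)/def2-SVP in the gas phase, and a barrier is counted from the minimum at the reactant end of the path. For the bonds, bond orders are Wiberg bond orders in the IAO basis.

B: Fine. Take H3 near the start of the stretch and look at its distance to each neighbour.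

A: The calculation gives a point there: at 7% of the stretch of the path in which the bonds change the electronic energy at B3LYP-D3(BJ)/def2-SVP in the gas phase is 41.8 kcal/mol above the minimum at the reactant end of the path, with N6-H3 at 1.83 Å (bond order 0.05), C3-H3 at 1.16 Å (0.87).

B: Next I want the other end. Look at the same two distances, and at the energy that goes with them.

A: For that end the calculation gives this: at 96% of that stretch the energy is 86.4 kcal/mol, with N6-H3 at 1.07 Å (bond order 0.74), C3-H3 at 2.09 Å (0.13).

B: Now the order of events. Is there a gap between the loss of one bond and the making of the other?

A: According to the calculation, along the path C3-H3 and N6-H3 change together.

B: That leaves the height of the top of the path.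

A: The calculation gives a barrier of 88.8 kcal/mol in electronic energy above the minimum at the reactant end of the path at B3LYP-D3(BJ)/def2-SVP in the gas phase.

B: Is there a second value on the same geometries?

A: Yes, the single-point calculation gives a barrier of 88.4 kcal/mol in electronic energy above the minimum at the reactant end of the path at ωB97M-V/def2-TZVP//B3LYP-D3(BJ)/def2-SVP in the gas phase.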